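Start with the groups at the reacting atoms, as you read them here: `C[C:7]#[CH:6].FC(F)[S:4][OH:2]>>C[C:7](=[CH2:6])[S@:4](C(F)F)=[O:2]`. As drawn, from left to right, this step is a syn addition of a sulfenic acid to an alkyne over five centres, giving the vinyl sulfoxide. What are the two molecules? One is the alkyne `[CH:6]#[C:7]C`, with a methyl group on C7 and a hydrogen on the terminal carbon C6. The other is the sulfenic acid `[OH:2][S:4]C(F)F`, where S4 carries a difluoromethyl group and O2, and O2 carries H2. Which bonds change? Two bonds form, C6-H2 and C7-S4, and one breaks, O2-H2: H2 passes from O2 to C6. C6-C7, drawn triple in the alkyne, is drawn double in the product `[CH2:6]=[C:7](C)[S@@:4](=[O:2])C(F)F`. What sits at the reacting atoms there? C6 is now a methylene end, C7 bears the methyl group, and S4, drawn with a double bond to O2, is a stereocentre.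

The geometries are those optimised in the gas phase, and a solvent model enters by single-point energies on them; barriers are told in electronic energy, at B3LYP-D3(BJ)/def2-SVP; each barrier stands above the separated molecules. The barrier of this step is 9.1 kcal/mol in the gas phase, 10.6 kcal/mol in a conductor-like polarizable continuum model of toluene: a change of +1.5 kcal/mol. With 338 steps of this class counted, the barrier shifts by a median of +1.8 kcal/mol, in eight of ten steps by +1.4 kcal/mol to +2.1 kcal/mol; this step is one of the counted; it lies within that span. When a further step of the class is taken up, to get the barrier in the conductor-like model of toluene, add 1.8 kcal/mol to the one in the gas phase; the margin that goes with the estimate is 0.4 kcal/mol (so far does the span reach from its median); what the margin covers is the shift's spread among the counted steps, not a model's error. This step's barrier by the rule is 9.1 kcal/mol plus 1.8 kcal/mol, which is 10.9 kcal/mol; in the conductor-like model of toluene the calculation finds 10.6 kcal/mol; the two lie 0.3 kcal/mol apart, inside the margin; the barrier in the gas phase, left as it is, lies 1.5 kcal/mol from the value computed in the conductor-like model of toluene. With the geometries unchanged, a better level, ωB97M-V/def2-TZVP, gives this step a gas-phase barrier of 16.3 kcal/mol.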